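A: Take the drawn step: `C[Si](C)(C)O[C:2]1=[CH:9][C@@H:7]([SiH3:5])[CH:4]=[CH:3]1>>C[Si](C)(C)O[C:2]1=[CH:3][C@H:4]([SiH3:5])[CH:7]=[CH:9]1`. The ring has five carbons. C7 carries the silyl group Si5 and one hydrogen, and its ring neighbours are C4 and C9. C2 carries an oxygen with a trimethylsilyl group on it. C9 is bonded directly to C2, whereas C4 is bonded to C3 and C3 to C2, and each of these three ring carbons bears one hydrogen.

B: So C2 stands one ring bond from C9 and two from C4. Where does Si5 end up in the product?

A: On C4, which now carries Si5 and one hydrogen, while C7 bears a hydrogen alone. Si5-C4 forms and Si5-C7 breaks. As drawn, C4-C3 drops to a single bond, C2-C9 drops to a single bond, C7-C9 rises to a double bond and C3-C2 rises to a double bond. The step drawn here, read from left to right, is a [1,5]-sigmatropic shift of a silyl group around a cyclopentadiene ring.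

B: That leaves the numbers open. How high is the saddle point, what does the step cost from one side to the other, and how far do those values differ from level to level?

A: The saddle point and the minima on both sides were optimised at B3LYP-D3(BJ)/def2-SVP; every other level is a single point on those geometries. What follows is electronic energy at B3LYP-D3(BJ)/def2-SVP in the gas phase wherever nothing else is named, with each barrier counted from the reactant at its lowest located minimum. The climb to the saddle point comes out as a 15.8 kcal/mol barrier in electronic energy above the reactant at its lowest located minimum at B3LYP-D3(BJ)/def2-SVP in the gas phase. For the step as a whole there is a reaction energy in electronic energy between the separate, relaxed molecules of the two sides at B3LYP-D3(BJ)/def2-SVP in the gas phase that comes to 0.0 kcal/mol.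

B: Start with the levels closest in name. What does B3LYP/def2-SVP give?

A: That single point comes to a 16.3 kcal/mol barrier in electronic energy above the reactant at its lowest located minimum at B3LYP/def2-SVP//B3LYP-D3(BJ)/def2-SVP in the gas phase. For the step as a whole it gives a reaction energy in electronic energy between the separate, relaxed molecules of the two sides at B3LYP/def2-SVP//B3LYP-D3(BJ)/def2-SVP in the gas phase that comes to 0.0 kcal/mol. In electronic energy in the gas phase, the change from B3LYP-D3(BJ)/def2-SVP to B3LYP/def2-SVP//B3LYP-D3(BJ)/def2-SVP moves the barrier, counted from the reactant at its lowest located minimum, by 0.5 kcal/mol, which counts as about the same.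

B: Same functional with a new basis set: B3LYP-D3(BJ)/6-31G(d)?

A: On the same structures the calculation has a 15.7 kcal/mol barrier in electronic energy above the reactant at its lowest located minimum at B3LYP-D3(BJ)/6-31G(d)//B3LYP-D3(BJ)/def2-SVP in the gas phase. Across the step it has a reaction energy in electronic energy between the separate, relaxed molecules of the two sides at B3LYP-D3(BJ)/6-31G(d)//B3LYP-D3(BJ)/def2-SVP in the gas phase that comes to 0.0 kcal/mol. In electronic energy in the gas phase, the change from B3LYP-D3(BJ)/def2-SVP to B3LYP-D3(BJ)/6-31G(d)//B3LYP-D3(BJ)/def2-SVP moves the barrier, counted from the reactant at its lowest located minimum, by 0.1 kcal/mol, which counts as about the same.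

B: Now the next functional, M06-2X/6-31G(d)?

A: This single point yields a 13.9 kcal/mol barrier in electronic energy above the reactant at its lowest located minimum at M06-2X/6-31G(d)//B3LYP-D3(BJ)/def2-SVP in the gas phase. It also yields a reaction energy in electronic energy between the separate, relaxed molecules of the two sides at M06-2X/6-31G(d)//B3LYP-D3(BJ)/def2-SVP in the gas phase that comes to 0.0 kcal/mol. In electronic energy in the gas phase, the change from B3LYP-D3(BJ)/def2-SVP to M06-2X/6-31G(d)//B3LYP-D3(BJ)/def2-SVP lowers the barrier, counted from the reactant at its lowest located minimum, by 1.9 kcal/mol.

B: And M06-2X/def2-TZVP, with the basis set changed?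

A: Computed here is a 13.6 kcal/mol barrier in electronic energy above the reactant at its lowest located minimum at M06-2X/def2-TZVP//B3LYP-D3(BJ)/def2-SVP in the gas phase, along with a reaction energy in electronic energy between the separate, relaxed molecules of the two sides at M06-2X/def2-TZVP//B3LYP-D3(BJ)/def2-SVP in the gas phase that comes to 0.0 kcal/mol. In electronic energy in the gas phase, the change from B3LYP-D3(BJ)/def2-SVP to M06-2X/def2-TZVP//B3LYP-D3(BJ)/def2-SVP lowers the barrier, counted from the reactant at its lowest located minimum, by 2.2 kcal/mol.

B: And the last one, PBE0-D3(BJ)/def2-SVP?

A: It yields a 13.5 kcal/mol barrier in electronic energy above the reactant at its lowest located minimum at PBE0-D3(BJ)/def2-SVP//B3LYP-D3(BJ)/def2-SVP in the gas phase. The step as a whole comes out with a reaction energy in electronic energy between the separate, relaxed molecules of the two sides at PBE0-D3(BJ)/def2-SVP//B3LYP-D3(BJ)/def2-SVP in the gas phase that comes to 0.0 kcal/mol. In electronic energy in the gas phase, the change from B3LYP-D3(BJ)/def2-SVP to PBE0-D3(BJ)/def2-SVP//B3LYP-D3(BJ)/def2-SVP lowers the barrier, counted from the reactant at its lowest located minimum, by 2.3 kcal/mol.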